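Let us put the reactant on the board, `[CH3:12][CH2:9][N:10]1[CH2:13][C@H:1]1C`, and read what sits where. It is a three-membered ring of N10, C1 and C13. N10 bears an ethyl group, with C9 attached to the nitrogen and C12 as the outer methyl carbon. C1 bears a methyl group and the single hydrogen H1. C13 is the ring methylene carbon and holds H13a and H13b. Every hydrogen that we are going to move sits on carbon in the reactant.

We have five ways to rearrange this. In channel 5, written `CC[N:10]1[C@H](C)[CH2:13]1>>CC[NH+:10]1[C@H](C)[CH-:13]1`, C13-H13a breaks and N10-H13a forms, and the product is one molecule with a formal positive charge on N10 and a formal negative charge on C13. In channel 1, `C[C@@H:1]1C[N:10]1[CH2:9][CH3:12]>>[CH2:12]=[CH2:9].[H][H].C[C:1]1=[N:10]C1`, C12-H12 breaks, C9-N10 breaks, C1-H1 breaks and H12-H1 forms. Channel 2, `C[C@H]1[N:10]([CH2:9][CH3:12])[CH2:13]1>>[CH2:12]=[CH2:9].[H][H].C[C@H]1[N:10]=[CH:13]1`, is its twin at the other ring carbon: C12-H12 breaks, C9-N10 breaks, C13-H13b breaks and H12-H13b forms. In both, the reacting atoms form a ring of six atoms at the transition state. Channels 3 and 4 keep the ethyl carbons on nitrogen. In channel 3, `C[C@H]1[N:10]([CH2:9]C)[CH2:13]1>>C[C@H]1[N+:10]([CH-:9]C)=[CH:13]1.[H][H]`, C9-H9 breaks, C13-H13b breaks and H9-H13b forms. In channel 4, `C[CH2:9][N:10]1C[C@H:1]1C>>C[CH-:9][N+:10]1=[C:1](C)C1.[H][H]`, C9-H9 breaks, C1-H1 breaks and H9-H1 forms.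

What would one say from the drawings alone? The forecaster reasoned that channel 5 involves only neighbouring atoms and leaves the ring intact, and it expected the smallest barrier there. The forecaster thought that the two fragmentations would be high, but that their neutral products would keep the barriers in check. It reasoned that channel 1 takes the hydrogen from the more substituted carbon and makes the more substituted double bond, so it expected channel 1 below channel 2. The forecaster argued that channels 3 and 4 would need charge separation and an unsaturated small ring, so they should come highest. The forecaster judged that the methyl group on the iminium carbon would help channel 4, which should then lie below channel 3.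

Before any energy goes on the board, our convention: barriers are counted from the reactant as the data set optimised it; unless something else is named they are given in electronic energy, in the gas phase, at ωB97X-D3/def2-TZVP. The energies at ωB97X-D3/def2-TZVP are those of the data set of Grambow, Pattanaik and Green; the set checked for each saddle point that the motion of the imaginary mode fits the bonds that change and reports no path followed down from any of them; bond orders, charges and any energy named at B3LYP-D3(BJ)/def2-SVP are ours, on the data set's geometries. On the ranking of the five: the blind forecast that the barriers would rise in the order channel 5, channel 1, channel 2, channel 4 and channel 3 does not hold: in rising order of the barrier in electronic energy at ωB97X-D3/def2-TZVP in the gas phase (above the reactant as the data set optimised it): channel 5, 68.3 kcal/mol; channel 4, 89.4 kcal/mol, and channel 3, 90.1 kcal/mol, about the same; channel 1, 97.4 kcal/mol; channel 2, 99.3 kcal/mol.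

Now the saddle points, one picture at a time, with one more convention: the bond orders are of Wiberg's kind, in the IAO basis and the charges are IAO charges, at B3LYP-D3(BJ)/def2-SVP on the data set's geometries. As to position, the transition state is late in all five channels. Channel 5 shows lengths of 1.14 Å for N10-H13a and 1.40 Å for C13-H13a at the transition state of channel 5, with 0.27 e on H13a. For the first fragmentation we find lengths of 0.86 Å for H12-H1 and 1.57 Å for C12-H12 and 2.19 Å for C9-N10 and 1.51 Å for C1-H1 at the transition state of channel 1, and at the transition state of channel 1, C12-H12 and C9-N10 are about equally far along. Its twin has lengths of 0.86 Å for H12-H13b and 1.58 Å for C12-H12 and 2.21 Å for C9-N10 and 1.52 Å for C13-H13b at the transition state of channel 2, and at the transition state of channel 2, C12-H12, C9-N10 and C13-H13b are about equally far along.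

Then the two eliminations across nitrogen. In the optimised structure C13-H13b at the transition state of channel 3, 1.65 Å, is shorter than C9-H9, 1.98 Å, and C13-H13b and H9-H13b are about equally far along at the transition state of channel 3. Likewise C9-H9 at the transition state of channel 4, 1.96 Å, is longer than C1-H1, 1.69 Å, while C9-H9 and C1-H1 are about equally far along at the transition state of channel 4.

Where do the product sides lie? The five come out in rising order of the reaction energy in electronic energy at ωB97X-D3/def2-TZVP in the gas phase (between the two sides as the data set optimised them): channel 5, 51.1 kcal/mol; channel 1, 61.9 kcal/mol; channel 2, 68.0 kcal/mol; channel 4, 77.2 kcal/mol, and channel 3, 77.9 kcal/mol, about the same.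

What can we say of the outcome? No winner is named among these channels: the data set holds further channels from this reactant that are not told here. Among the barriers on our board, the barrier in electronic energy at ωB97X-D3/def2-TZVP in the gas phase (above the reactant as the data set optimised it) of channel 5 lies 21.1 kcal/mol below that of channel 4.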